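Which bonds have to be made and broken in `C[c:10]1[n:5][n:7][cH:1][n:8][n:2]1.COC(=O)[C:11](SC)=[CH2:9]>>COC(=O)[C@@:11]1(SC)[C@@H:1]2[N:7]=[N:5][C@@:10](C)([N:2]=[N:8]2)[CH2:9]1`, are C10-C9 and C1-C11 the new ones, and what does the reaction energy of this step come to?

As drawn, from left to right, this step is a Diels-Alder reaction of an azine with an alkene or allene.

C10-C9 and C1-C11 are the two bonds that form, and no bond breaks. The azine `C[c:10]1[n:5][n:7][cH:1][n:8][n:2]1` is a six-membered ring of two carbons and four nitrogens, and it carries one methyl group. C10 and C1 stand opposite each other across the ring. C10 bears the methyl group and C1 bears a hydrogen. The alkene `[CH2:9]=[C:11](SC)C(=O)OC` has its double bond between C9 and C11. C9 is a methylene end with two hydrogens, and C11 bears a methylthio group and a methyl ester group. The drawing pairs the methyl-bearing ring carbon with the methylene end, and the hydrogen-bearing ring carbon with the alkene carbon that holds both substituents. C9-C11 drops to a single bond. In the azine ring, C10-N2, C10-N5, N7-C1 and N8-C1 each drops to a single bond, and N2-N8 and N5-N7 each rises to a double bond. The product `COC(=O)[C@:11]1(SC)[CH2:9][C@:10]2(C)[N:2]=[N:8][C@H:1]1[N:7]=[N:5]2` is one molecule, a bicycle in which three bridges span the bridgehead carbons C1 and C10: one bridge of C9 and C11, one of N5 and N7, and one of N2 and N8. As drawn, it has defined stereocentres at C1, C10 and C11.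

Each reaction energy is the difference between the separate, relaxed molecules of the two sides: what the product side has, less what the reactant side has; the level is B3LYP-D3(BJ)/def2-SVP in the gas phase, for geometries and harmonic frequencies too; throughout this class two molecules become one; each species counts as an ideal gas at 1 atm, 298.15 K. A correction of +18.7 kcal/mol leads from this step's reaction energy of -18.7 kcal/mol in electronic energy to 0.0 kcal/mol in free energy. Two molecules end as one, so free motion has turned into vibration: the entropy term alone comes to +16.0 kcal/mol; beside the entropy term stands +2.7 kcal/mol of zero-point energy and thermal enthalpy. Leaving the class aside and counting all 22,021 computed steps in which two molecules become one, none larger than 28 non-hydrogen atoms, the median of the corrections is +18.1 kcal/mol and four in five fall between +16.1 kcal/mol and +19.7 kcal/mol; for a step whose class is not counted, that gives: electronic reaction energy plus 18.1 kcal/mol, margin 2.0 kcal/mol. The margin is too narrow for some kinds of joining, though, whose correction is only about 15 kcal/mol. Among 586 counted steps of this class the median correction is +18.7 kcal/mol; +17.4 kcal/mol to +20.2 kcal/mol holds four in five; this step lies inside that range. To estimate the reaction energy in free energy of a further step of this class, add 18.7 kcal/mol to its electronic reaction energy and allow 1.5 kcal/mol, as far as that range reaches from the median; the two margins come from how far the corrections scatter; the error of the level itself is in neither. On this step the coarser rule gives -0.6 kcal/mol against 0.0 kcal/mol computed: 0.6 kcal/mol apart, inside the coarser rule's margin of 2.0 kcal/mol. With the class's median, -18.7 kcal/mol plus 18.7 kcal/mol, the estimate for this step, 0.0 kcal/mol, meets the computed value to the tenth; the nearer estimate is the class's.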